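What could the forecaster see, and what not? It was given a drawing and a list. The drawing is a six-membered ring, `Fc1ccccc1[C@H:2]1[CH:1]=[CH:6][CH2:5][N:4]=[N:7]1`, with the atoms C2, C1, C6, C5, N4 and N7 in that order around it. C2 carries the fluorophenyl ring, C1 and C6 share the carbon-carbon double bond, C5 is a methylene end that bears only hydrogens, and N4 and N7 form the azo group. The products are dinitrogen and the diene `[CH2:5]=[CH:6]/[CH:1]=[CH:2]\c1ccccc1F`. Two bonds break, C2-N7 and C5-N4. C1-C6 drops to a single bond, C2-C1 and C6-C5 rise to double bonds, and N4-N7 rises to a triple bond. What the forecaster could not see was any number from the calculation: no energy, no length, no bond order.

The step drawn here, read from left to right, is a retro-Diels-Alder loss of dinitrogen from a 3,6-dihydropyridazine to a diene.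

Three questions stay open from the drawing alone: how high the barrier is, how long the two breaking bonds are at the transition state, and where on the path that state sits. The forecaster argued that dinitrogen and the conjugated aryl diene would be more stable than the cyclic azo unit. It concluded that the transition state should lie early. It reasoned that both breaking bonds should then be only moderately stretched. The forecaster judged the two bonds to be unequal. It reasoned that partial cleavage of C2-N7 would put developing radical or charge character on a benzylic-type carbon that the ring could delocalise. It expected C2-N7 to be stretched noticeably more than C5-N4 and guessed a length for each. For the barrier, the forecaster reasoned that an allowed concerted path would avoid a diradical, and it guessed a value in kilocalories per mole.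

Each of these has to be tested against a number, one at a time. Before any energy means anything, something plainer has to be known: is there a saddle point on this path, and do the two breaking bonds move in it? The calculation locates a transition state with a single imaginary frequency of 476i cm-1. C2-N7 makes up 55% of the stretching of the two breaking bonds in the imaginary mode, and C5-N4 makes up 45% of the stretching of the two breaking bonds in the imaginary mode. How many stages does the path have? Along the path the bonds change in one stage.

Now the energies can be asked for, and their terms have to be fixed. Energies are given in enthalpy at ωB97M-V/def2-TZVP//B3LYP-D3(BJ)/def2-SVP in the gas phase, unless something else is named, and a barrier is counted from the minimum at the reactant end of the path. What separates the two ends of the path? The calculation arrives at a reaction energy of -39.0 kcal/mol in enthalpy between the minima at the two ends of the path at ωB97M-V/def2-TZVP//B3LYP-D3(BJ)/def2-SVP in the gas phase. And the height that stands between the reactant and the saddle point? Reaching it takes a 12.0 kcal/mol barrier in enthalpy above the minimum at the reactant end of the path at ωB97M-V/def2-TZVP//B3LYP-D3(BJ)/def2-SVP in the gas phase. The blind forecast of 27.0 kcal/mol for the barrier in enthalpy above the minimum at the reactant end of the path at ωB97M-V/def2-TZVP//B3LYP-D3(BJ)/def2-SVP in the gas phase lies 15.0 kcal/mol over the calculated value.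

Next come the lengths, bond by bond. C2-N7 joins the carbon bearing the fluorophenyl ring to N7. The optimised structures have C2-N7 at 1.51 Å at the reactant end of the path and C2-N7 at 1.95 Å at the transition state. The forecast of 2.20 Å for C2-N7 is 0.25 Å longer than the calculated value. C5-N4 ties the methylene end to the other nitrogen. For this bond the path has C5-N4 at 1.48 Å at the reactant end of the path and C5-N4 at 1.70 Å at the transition state. The forecast of 2.00 Å for C5-N4 is 0.30 Å longer than the calculated value.

A distance still leaves open how much of a bond remains, so a second measure is needed. Bond orders are Wiberg bond orders in the IAO basis and charges are IAO charges, at B3LYP-D3(BJ)/def2-SVP. The bond order of C2-N7 at the transition state, 0.52, is smaller than that of C5-N4, 0.69. What of the carbon framework of the diene? The saddle point has C2-C1 with a bond order of 1.24 at the transition state and C6-C5 with a bond order of 1.20, next to C1-C6 with a bond order of 1.64. Between the two nitrogens stands N4-N7 with a bond order of 2.33. How far has each breaking bond come? C2-N7 has made 46% of its change in bond order, and C5-N4 has made 30% of its change in bond order. The two breaking bonds have made 38% of their change in bond order on average.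

That leaves the place of the saddle point on the path. The blind forecast that the transition state would be early holds: the saddle point is early.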